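Let us put the step on the board and look at it for a while: `C/[CH:8]=[S+:4]/[O-:5].CC(C)C(=O)[CH:7]=[CH2:1]>>CC(C)C(=O)[C@H:7]1[C@H:8](C)[S:4][O:5][CH2:1]1`.

The forecaster reasoned that the acyl group on C7 should pull density out of the alkene, and that C1 would then be the natural site for the more nucleophilic end of the dipole. The step drawn here, read from left to right, is a 1,3-dipolar cycloaddition of a sulfine (a thiocarbonyl oxide) to an alkene. Partner A is `C/[CH:8]=[S+:4]/[O-:5]`, which bears S4, O5 and C8, and partner B is `[CH2:1]=[CH:7]C(=O)C(C)C`, which bears C1 and C7.

Before we go on with that reasoning, let us read what is drawn. In partner A, C8 carries a methyl group and a double bond to S4, and S4 carries O5, with the formal positive charge on sulfur and the formal negative charge on oxygen. In partner B, the carbonyl carbon bears an isopropyl group and C7, and C7 is doubly bonded to C1, the methylene end of the alkene. Two bonds form, C8-C7 and O5-C1. C8-S4 drops to a single bond, and so does C7-C1. The product as drawn holds a five-membered ring with one sulfur and one oxygen among its members. Walking round it with the marker, we pass C7, C8, S4, O5 and C1 and arrive back at C7.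

Now back to the forecaster's line of thought. The forecaster reasoned that O5 would bring its negative charge to C1. It expected O5-C1 to be the more advanced of the two bonds at the saddle point, and it expected C8-C7 to be distinctly longer. The forecaster reasoned that a sulfine would be no strong dipole, and that the loss of translational and rotational freedom would add to the barrier. The forecaster pictured both new bonds at a comparable stage, so it concluded that the transition state would be central.

We turn now to the calculation, and we take the geometry before any energy. The optimised structure has C8-C7 at 2.35 Å at the transition state. The forecast of 2.30 Å for C8-C7 was 0.05 Å too short, which counts as a hit. At the other end of the forming ring we find O5-C1 at 1.98 Å. The forecast of 2.05 Å for O5-C1 was 0.07 Å too long, which counts as a hit. For scale, we write beside them the finished ring, with C8-C7 at 1.56 Å at the product end of the path and O5-C1 at 1.42 Å.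

A word on terms before we go on: by bond order is meant the Wiberg bond order in the IAO basis, by charge the IAO charge, at B3LYP-D3(BJ)/def2-SVP. The two contacts carry a bond order of 0.31 for C8-C7 at the transition state and a bond order of 0.43 for O5-C1. The three other bonds of the reacting ring carry a bond order of 1.35 for C8-S4, a bond order of 1.44 for C7-C1 and a bond order of 1.10 for S4-O5. How far have the two contacts come? C8-C7 has covered 32% of the way to its product bond order, and O5-C1 has covered 44% of the way to its product bond order. The two forming bonds have made 38% of their change in bond order on average. The blind forecast that the transition state would be central does not hold: the saddle point is early.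

What about charge passing between the two molecules? The calculation assigns a net charge of 0.02 e on partner A at the transition state and a net charge of -0.02 e on partner B at the transition state.

Now the energetics, and first our convention for them. Energies are given in free energy (harmonic, 1 atm) at ωB97M-V/def2-TZVP//B3LYP-D3(BJ)/def2-SVP in the gas phase, unless something else is named, and a barrier is counted from the separated molecules. What does it cost to bend the two molecules into this shape? The electronic distortion energy of partner A at B3LYP-D3(BJ)/def2-SVP in the gas phase, 13.7 kcal/mol, is larger than that of partner B, 7.8 kcal/mol. The 13.7 kcal/mol of electronic energy to distort partner A, the 7.8 kcal/mol of electronic energy to distort partner B and the electronic interaction energy of -17.4 kcal/mol between them add up to the barrier of 4.1 kcal/mol in electronic energy above the separated molecules at B3LYP-D3(BJ)/def2-SVP in the gas phase.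

We add a surrounding medium to the board for a moment. Going from the gas phase to the SMD (solvation model based on density) continuum model of acetonitrile at B3LYP-D3(BJ)/def2-SVP, in electronic energy, raises the barrier, counted from the separated molecules, by 2.2 kcal/mol. Going from the gas phase to the SMD (solvation model based on density) continuum model of toluene at B3LYP-D3(BJ)/def2-SVP, in electronic energy, raises the barrier, counted from the separated molecules, by 1.6 kcal/mol.

For the step as a whole, from one side of the arrow to the other, we write down a reaction energy in free energy (harmonic, 1 atm) between the separate, relaxed molecules of the two sides at ωB97M-V/def2-TZVP//B3LYP-D3(BJ)/def2-SVP in the gas phase that comes to -16.3 kcal/mol.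

That leaves the climb itself, in free energy. Keeping the structures of the saddle point and of the minima on both sides as B3LYP-D3(BJ)/def2-SVP gave them, the barrier in free energy (harmonic, 1 atm) above the separated molecules in the gas phase is 19.4 kcal/mol at B3LYP-D3(BJ)/def2-SVP, 19.0 kcal/mol at PBE0-D3(BJ)/def2-SVP, 26.8 kcal/mol at PBE0-D3(BJ)/def2-TZVP, 26.9 kcal/mol at ωB97X-D/6-311+G(d,p) and 31.0 kcal/mol at ωB97M-V/def2-TZVP. The blind forecast of 26.0 kcal/mol for the barrier in free energy (harmonic, 1 atm) above the separated molecules at ωB97M-V/def2-TZVP//B3LYP-D3(BJ)/def2-SVP in the gas phase was 5.0 kcal/mol too low.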